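Two bonds have to be made in `[CH:1]#[N+:3][S-:4].C[C:7](c1ncco1)=[O:9]>>C[C@@:7]1(c2ncco2)[CH:1]=[N:3][S:4][O:9]1`: C1-C7 and S4-O9. No bond is drawn as breaking outright. In the drawing C1-N3 goes from a triple bond to a double bond, and C7-O9 drops to a single bond. The partner `[CH:1]#[N+:3][S-:4]` is a chain of three heavy atoms, with C1 carrying one hydrogen, N3 a formal positive charge and S4 a formal negative charge. The ketone `C[C:7](=[O:9])c1ncco1` has C7 as its carbonyl carbon and O9 as its oxygen. C7 also bears a methyl group and an oxazole ring, attached through the ring carbon that lies between the ring nitrogen and the ring oxygen. Each end of the chain thus meets one end of the carbonyl group: C1 goes to C7 and S4 goes to O9, so C7, O9, S4, N3 and C1 are linked in a ring. The drawn product `C[C@@:7]1(c2ncco2)[CH:1]=[N:3][S:4][O:9]1` holds a new five-membered ring beside the oxazole ring. In it C7 has four different neighbours.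

The step drawn here, read from left to right, is a 1,3-dipolar cycloaddition of a nitrile sulfide to a carbonyl group. This way round is computed here as a rival to the other one; whether partners of these two kinds take it in an experiment is not said here.

What the drawing leaves open is the height of the path and the place of its summit, and both have to come from the calculation. Throughout this discussion, what follows is electronic energy at B3LYP-D3(BJ)/def2-SVP in the gas phase wherever nothing else is named, with each barrier counted from the complex of the two partners. As for the bonds, by bond order is meant the Wiberg bond order in the IAO basis.

Along the path the pairs of atoms to watch are C1 with C7 and S4 with O9. At 3% of the stretch of the path in which the bonds change the electronic energy at B3LYP-D3(BJ)/def2-SVP in the gas phase is 11.8 kcal/mol above the complex of the two partners, with C1-C7 at 2.59 Å (bond order 0.05), S4-O9 at 2.74 Å (0.05). Where along this stretch does the transition state lie? The transition state comes at 47% of the stretch of the path in which the bonds change. How high does it stand? The calculation gives a 23.9 kcal/mol barrier in electronic energy above the complex of the two partners at B3LYP-D3(BJ)/def2-SVP in the gas phase. Beside it stands a 25.0 kcal/mol barrier in electronic energy above the complex of the two partners at ωB97M-V/def2-TZVP//B3LYP-D3(BJ)/def2-SVP in the gas phase. How far have the bond changes come by then? Judged by how far the bond changes have come at the transition state, 41% on average (under 40% early, over 60% late), the transition state is central; the per cent of the stretch says where it lies on the way, which is another measure. The path has a single stage.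

Then C1-C7 and S4-O9 are worth reading once more. At 50% of the stretch of the path in which the bonds change the electronic energy at B3LYP-D3(BJ)/def2-SVP in the gas phase is 23.7 kcal/mol above the complex of the two partners, with C1-C7 at 1.89 Å (bond order 0.51), S4-O9 at 2.40 Å (0.34). The point at 50% of that stretch is not the path's end: its energy stands 27.5 kcal/mol above the minimum at the product end of the path. Next comes a reaction energy in electronic energy between the minima at the two ends of the path at B3LYP-D3(BJ)/def2-SVP in the gas phase that comes to -3.8 kcal/mol. B3LYP-D3(BJ)/def2-SVP puts this step's reaction energy too high: on the same geometries ωB97M-V/def2-TZVP gives -17.4 kcal/mol.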